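Start with the bonds, and read them off the drawing: `CC(C)[S@@:7](=O)[O:8][C:3](C)(C)[C:9]#[CH:5]>>CC(C)[S@:7](=O)([CH:5]=[C:9]=[C:3](C)C)=[O:8]`. C5-S7 has to form and C3-O8 has to break. What else changes in the drawing? C5-C9 goes from a triple bond to a double bond, C9-C3 rises to a double bond, and O8-S7 rises to a double bond as well, so the sulfur ends up carrying two oxygens, each drawn double. Now trace the atoms in turn: S7, O8, C3, C9, C5. At the transition state these reacting atoms form a ring of five atoms.

The step drawn here, read from left to right, is a [2,3] rearrangement of a propargyl sulfinate to an allenyl sulfone.

So how high is the barrier, and which of its several numbers do you quote? Does the kind of energy move it? Does the starting point of the count move it?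

Let us settle the ground rules: the level is ωB97M-V/def2-TZVP//B3LYP-D3(BJ)/def2-SVP in the gas phase, the energies are given in electronic energy and a barrier is counted from the reactant at its lowest located minimum, unless something else is named. Take the bare electronic energy, and the calculation has a barrier that comes to 30.7 kcal/mol in electronic energy above the reactant at its lowest located minimum at ωB97M-V/def2-TZVP//B3LYP-D3(BJ)/def2-SVP in the gas phase.

Zero-point energy is the energy of vibration that a molecule retains even at absolute zero. With that term included, you have a barrier that comes to 29.5 kcal/mol in electronic energy with zero-point energy above the reactant at its lowest located minimum at ωB97M-V/def2-TZVP//B3LYP-D3(BJ)/def2-SVP in the gas phase. Going from electronic energy to electronic energy with zero-point energy at B3LYP-D3(BJ)/def2-SVP in the gas phase lowers the barrier, counted from the reactant at its lowest located minimum, by 1.2 kcal/mol.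

What about enthalpy? The saddle point stands at a barrier that comes to 29.3 kcal/mol in enthalpy above the reactant at its lowest located minimum at ωB97M-V/def2-TZVP//B3LYP-D3(BJ)/def2-SVP in the gas phase. Going from electronic energy to enthalpy at B3LYP-D3(BJ)/def2-SVP in the gas phase lowers the barrier, counted from the reactant at its lowest located minimum, by 1.4 kcal/mol.

And free energy? Here you find a barrier that comes to 30.2 kcal/mol in free energy (harmonic, 1 atm) above the reactant at its lowest located minimum at ωB97M-V/def2-TZVP//B3LYP-D3(BJ)/def2-SVP in the gas phase. Going from electronic energy to free energy (harmonic, 1 atm) at B3LYP-D3(BJ)/def2-SVP in the gas phase moves the barrier, counted from the reactant at its lowest located minimum, by 0.5 kcal/mol: the two values count as about the same. Treat the low modes after Grimme and you arrive at a barrier that comes to 29.9 kcal/mol in free energy (low modes after Grimme, 1 atm) above the reactant at its lowest located minimum at ωB97M-V/def2-TZVP//B3LYP-D3(BJ)/def2-SVP in the gas phase.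

Now turn to the other standard state. The harmonic treatment gives a barrier that comes to 30.2 kcal/mol in free energy (harmonic, 1 M) above the reactant at its lowest located minimum at ωB97M-V/def2-TZVP//B3LYP-D3(BJ)/def2-SVP in the gas phase. With the low modes after Grimme, the calculation has a barrier that comes to 29.9 kcal/mol in free energy (low modes after Grimme, 1 M) above the reactant at its lowest located minimum at ωB97M-V/def2-TZVP//B3LYP-D3(BJ)/def2-SVP in the gas phase.

From where is all of this counted? One molecule reacts here, so separated partners play no part. Each figure so far starts at the reactant at its lowest located minimum. The path has a zero of its own as well, and that zero gives a barrier that comes to 30.7 kcal/mol in electronic energy above the minimum at the reactant end of the path at ωB97M-V/def2-TZVP//B3LYP-D3(BJ)/def2-SVP in the gas phase.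

Where does the step lead? The step has a -13.6 kcal/mol reaction energy in electronic energy between the minima at the two ends of the path at ωB97M-V/def2-TZVP//B3LYP-D3(BJ)/def2-SVP in the gas phase. The calculation also has a -1.5 kcal/mol reaction energy in electronic energy between the minima at the two ends of the path at B3LYP-D3(BJ)/def2-SVP in the gas phase.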